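`C[C:2]1=[CH:9][C@@H:4](C2CC2)[O:7]1`

A methyl group on C2 and a cyclopropyl group on C4 are the two carbon substituents at the reacting atoms of `C[C:2]1=[CH:9][C@@H:4](C2CC2)[O:7]1>>C[C:2](/[CH:9]=[CH:4]/C1CC1)=[O:7]`. C9, which stands between those two carbons, carries one hydrogen and no other group. C4 carries one hydrogen beside its cyclopropyl group, C2 carries no hydrogen, and O7 bears no substituent. The reactant `C[C:2]1=[CH:9][C@@H:4](C2CC2)[O:7]1` contains a four-membered ring of three carbon atoms and one oxygen atom. Read round that ring, the atoms run C2, C9, C4, O7 and back to C2: a double bond joins C2 and C9, and O7 is linked to C2 and to C4 by single bonds. C4 is the one stereocentre of the reactant, drawn with a defined configuration. The product `C[C:2](=[O:7])/[CH:9]=[CH:4]/C1CC1` is an open-chain enone. C2 is now a ketone carbon with O7 as its carbonyl oxygen, and it holds the methyl group and C9. C9 and C4 are joined by a double bond drawn trans, with C2 at one end and the cyclopropyl group at the other, and C4 is a stereocentre no longer. The step drawn here, read from left to right, is a four-electron ring opening of a 2H-oxete.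

As drawn, one bond breaks and none forms: O7-C4 breaks, and the four-membered ring is gone. In the same step, O7-C2 rises to a double bond, C9-C4 rises to a double bond, and C2-C9 drops to a single bond. The reactant has one double bond and the product has two, one between carbon and oxygen and one between carbon and carbon. No hydrogen moves: C9 and C4 each keep theirs, the methyl group stays on C2, and the cyclopropyl group stays on C4. The cyclopropyl group is a three-membered carbon ring, and it passes through the step unchanged. Reactant and product are neutral isomers, and neither carries a formal charge. How far a bond has come means the share that it has made of its change in Wiberg bond order between the path's two ends; energies are electronic, at B3LYP-D3(BJ)/def2-SVP, in the gas phase, counted from the minimum at the reactant end of the path. 19.8 kcal/mol up to the saddle point, -29.6 kcal/mol from end to end of the path. The saddle point has O7-C4 at 1.98 Å (bond order 0.49). The breaking bond has come 48% of its way at the saddle point; the 209 steps of its class computed alike show a median of 48%, eight of ten between 45% and 57%: this step lies inside that span. Up to a reaction energy of -27.6 kcal/mol, their median, these steps make up the more downhill half, with saddle points at a median of 48%; the other half at 50%: 2 points apart, the more downhill half the less far along, but step by step the tie is weak (a correlation of +0.23 between reaction energy and progress; under +0.50): in this class the two halves do not part clearly; this step is of the more downhill half. The 87 classes computed alike, cut in three by their median reaction energies: in the most downhill third (-107.9 kcal/mol to -31.5 kcal/mol) the classes' saddle points lie at a median of 27%, in the middle third at 39%, in the third at the uphill end (-9.5 kcal/mol to +39.7 kcal/mol) at 51%; this step's class, at -27.6 kcal/mol, is of the middle third; for related steps textbooks know this direction, the more downhill the earlier the saddle point, as the Hammond postulate. On a next step of this step's class allow for 9 points to either side of the class's median: eight of ten or more of its steps lie within that.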